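What could the forecaster see, and what not? It saw the drawn structures, the bonds that change, and the method to be used; it saw no number. You can see the same. The reactants are `[H]/N=C(\N[C:3](C)=[CH2:4])[CH2:5]C` and dihydrogen, `[H][H]`, and the single product is `[H]/N=C(\N[CH:3](C)[CH3:4])[CH2:5]C`. Read the labels with me. Ha-Hb breaks, and so does C5-H5. Three new bonds appear: C4-Hb forms, C5-Ha forms, and C3-H5 forms. The double bond C3-C4 drops to a single bond. C5 gives away one hydrogen and receives one, so the ethyl group looks the same in reactant and product, while the alkene carbons each take up a hydrogen. The six reacting atoms make a ring of six at the saddle point.

How high a barrier did that suggest? The forecaster mistakenly took C5 to be unactivated, though it is alpha to the amidine group, and reasoned that the strong bond of dihydrogen and a bond from hydrogen to this saturated carbon would have to give way at once. It thought that only the weak pi bond and the new bonds to hydrogen would pay for this. The forecaster argued that donation from nitrogen into the double bond should help Hb onto C4 and H5 onto C3, but it judged that the geometry of the H5 transfer would limit that help. On the barrier it therefore expected a high value.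

And the hydrogen between the two carbons? The forecaster pictured H5 roughly in the middle between C5 and C3, and it expected the forming bond to be a little longer than the breaking one. The forecaster reasoned that the hydrogenation of an alkene should release energy, but it thought that a symmetric hydrogen shuttle would shape the transition state. Its guess for the position was therefore central.

Now the calculation, geometry before energy. The saddle point shows C5-Ha at 1.72 Å and C4-Hb at 1.53 Å and C3-H5 at 1.31 Å and Ha-Hb at 0.91 Å and C5-H5 at 1.42 Å at the transition state. What do bond orders mean here? You need a convention: charges are IAO charges and bond orders are Wiberg bond orders in the IAO basis, at B3LYP-D3(BJ)/def2-SVP on the data set's geometries. On the shuttled hydrogen, the calculation gives a C5-H5 bond order of 0.42 at the transition state and a C3-H5 bond order of 0.49. For dihydrogen and its two new partners it gives an Ha-Hb bond order of 0.55, a C4-Hb bond order of 0.40 and a C5-Ha bond order of 0.29. Over the whole ring, the several forming and breaking bonds have made 45% of their change in bond order on average, and the calculation gives a synchronicity of 0.90 at the transition state.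

For the energies you need one more convention: what follows is electronic energy at B3LYP-D3/TZVP in the gas phase wherever nothing else is named, with each barrier counted from the separate reactants, each as the data set optimised it on its own. Bond orders and charges are ours, at B3LYP-D3(BJ)/def2-SVP on the geometries of the RGD1 data set; the energies are that set's own, at B3LYP-D3/TZVP; the set assigned the saddle point to this reaction with a trained classifier, and it reports no path followed from it at a DFT level. The calculation gives a barrier in electronic energy at B3LYP-D3/TZVP in the gas phase (above the separate reactants, each as the data set optimised it on its own) that comes to 79.0 kcal/mol. Between the two sides it gives a -33.2 kcal/mol reaction energy in electronic energy at B3LYP-D3/TZVP in the gas phase (between the molecules of the two sides, each as the data set optimised it on its own). For the way back it gives a 112.2 kcal/mol reverse barrier in electronic energy at B3LYP-D3/TZVP in the gas phase (above the product as the data set optimised it on its own).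

Now the verdicts, item by item. On the barrier: the blind forecast of 52.0 kcal/mol for the barrier in electronic energy at B3LYP-D3/TZVP in the gas phase (above the separate reactants, each as the data set optimised it on its own) was 27.0 kcal/mol too low. On the bond that H5 makes: the blind forecast of 1.48 Å for C3-H5 at the transition state was 0.17 Å too long. On the bond that H5 gives up: the forecast of 1.38 Å for C5-H5 was 0.04 Å too short, which counts as a hit. On the position of the saddle point: the blind forecast that the transition state would be central holds: this is a central transition state.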